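The bonds to be made in `C[CH:1]=[N+:7]=[N-:2].C/[N:8]=[CH:6]/CC(F)F>>C[C@H:1]1[N:7]=[N:2][N:8](C)[C@@H:6]1CC(F)F` are C1-C6 and N2-N8, and no pair of atoms is parted. The step drawn here, read from left to right, is a 1,3-dipolar cycloaddition of a diazo compound to an imine. On the left stand two molecules. Diazoethane holds a chain of three atoms, C1, N7 and N2, with a double bond from C1 to N7 and another from N7 to N2, a formal positive charge on N7 and a formal negative charge on the terminal N2. C1 carries a methyl group and one hydrogen. The partner is an imine with C6 doubly bonded to N8. N8 carries a methyl group, and C6 carries one hydrogen and a methylene group that ends in a difluoromethyl group; the methyl group and the methylene group are drawn on opposite sides of the double bond. On the right stands one molecule, a triazoline, whose five-membered ring runs C1, N7, N2, N8, C6 and back to C1. C1-N7 drops to a single bond, and C6-N8 drops to a single bond. N7 and N2 are joined by a double bond in the ring, and the product carries no formal charges. C1 and C6 are stereocentres in the product, each drawn with a defined configuration. A reaction energy is the difference between the separate, relaxed molecules of the two sides; the geometries come from B3LYP-D3(BJ)/def2-SVP and stay the same at both levels; electronic energies in the gas phase are used throughout. From M06-2X/def2-TZVP to ωB97M-V/def2-TZVP this step's reaction energy goes from -27.1 kcal/mol to -30.9 kcal/mol; the shift is -3.8 kcal/mol. For this class (68 counted steps), shifts run from -4.2 kcal/mol to -2.9 kcal/mol in eight cases of ten, with a median of -3.7 kcal/mol; this step is among those counted and lies inside that span. On a further step of the class, its reaction energy at M06-2X/def2-TZVP less 3.7 kcal/mol stands for the one at ωB97M-V/def2-TZVP, with a margin of 0.8 kcal/mol (how far that span reaches from its median); it is the shift's spread that the margin measures: how near either level comes to the true value is another matter. Applied to this step, the rule turns -27.1 kcal/mol into -30.8 kcal/mol (less 3.7 kcal/mol), where ωB97M-V/def2-TZVP gives -30.9 kcal/mol; the two values lie 0.1 kcal/mol apart, inside the margin.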